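Of the bonds to make and break in `O=[c:5]1[o:4][c:7](-c2ccccc2)[n:2][n:8]1-c1ccoc1>>O=[C:5]=[O:4].c1ccc([C:7]#[N+:2][N-:8]c2ccoc2)cc1`, C7-O4 and N8-C5 are the ones that break, and no atoms that stood apart get joined. The starting material is one neutral molecule built on a five-membered ring of C5, O4, C7, N2 and N8, with two nitrogens side by side and one oxygen in the ring. C5 is a carbonyl carbon: it carries an oxygen outside the ring and stands between O4 and N8. C7 stands between O4 and N2, is drawn with a double bond to N2, and bears a phenyl group. N8 bears a furan ring, bound through a furan carbon that is not adjacent to the furan oxygen. None of the five ring atoms carries a hydrogen. Cutting the two ring bonds opens the ring at two places, and the one molecule leaves as two. One is carbon dioxide: C5 goes off with O4 and the carbonyl oxygen, and C5-O4 rises to a double bond. The other is an open chain of C7, N2 and N8, in which C7-N2 is a triple bond, N2 bears a positive formal charge and N8 a negative one, and the molecule stays neutral overall.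

As drawn, this reaction is a loss of carbon dioxide from a 1,3,4-oxadiazol-2(3H)-one to a nitrile imine; a card (the numbers of one class's reactions, counted together) of that class is counted over 33 such reactions that we have computed ourselves; all of them start from a 1,3,4-oxadiazol-2(3H)-one with a methyl, phenyl or pentafluorophenyl group at position 5 and a carbon-bound group on the nitrogen at position 3. At ωB97M-V/def2-TZVP//B3LYP-D3(BJ)/def2-SVP in the gas phase, all energies are electronic; a barrier counts from the minimum at the reactant end of the path. 59.2 kcal/mol is the card's median barrier, and 57.3 kcal/mol to 60.1 kcal/mol holds eight of ten of its barriers. On its own members, one left out at a time, the card's estimate errs by 0.9 kcal/mol on the mean and stays within two kcal/mol for 88% of them. Estimated from the other members alone, this reaction's barrier is 59.1 kcal/mol. For this reaction the calculation gives a barrier of 60.3 kcal/mol. This reaction's barrier falls over the upper end of the span of eight of ten of the card's barriers. The estimate came out 1.2 kcal/mol too low, a miss larger than the card's mean error of 0.9 kcal/mol. At the saddle point, C7-O4: between 2.27 Å and 2.46 Å in eight of ten of the card's reactions, 2.30 Å by the card's estimate, 2.41 Å in the calculation; N8-C5: between 1.66 Å and 1.78 Å in eight of ten of the card's reactions, 1.76 Å by the card's estimate, 1.71 Å in the calculation.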